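Question: in the step `C/[N:2]=[CH:1]/[CH:5]=[CH:9]\[O:3][C:7](=O)C1CCC1>>C[N:2](/[CH:1]=[CH:5]\[CH:9]=[O:3])[C:7](=O)C1CCC1`, which bonds are made and lost, and where does this step stand within its class?

The reactant `C/[N:2]=[CH:1]/[CH:5]=[CH:9]\[O:3][C:7](=O)C1CCC1` is an open chain that holds an imine and an enol ester. N2 bears a methyl group and is double-bonded to C1, which carries one hydrogen. O3 is single-bonded to C9 and to C7, and C7 is a carbonyl carbon that also bears a cyclobutyl ring. Between N2 and O3 lie C1, C5 and C9, with a double bond at C5-C9 and one hydrogen on each of C5 and C9.

As drawn, from left to right, this step is a 1,5-shift of an acyl group from oxygen to nitrogen.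

The product `C[N:2](/[CH:1]=[CH:5]\[CH:9]=[O:3])[C:7](=O)C1CCC1` is an open chain that holds an amide and an aldehyde. The new bond is N2-C7, and O3-C7 is lost. N2 now bears three carbons: the methyl carbon, C1 and C7, the last of these being the amide carbonyl carbon. O3 is now the aldehyde oxygen at C9. N2-C1 drops to a single bond and C1-C5 rises to a double bond. C5-C9 drops to a single bond and C9-O3 rises to a double bond.

One set of geometries, optimised at B3LYP-D3(BJ)/def2-SVP, serves both levels; a reaction energy is the difference between the reactant and the product, each at its lowest located minimum; the comparison is of electronic energies in the gas phase. This step's reaction energy reads -8.6 kcal/mol at B3LYP-D3(BJ)/def2-SVP and -6.4 kcal/mol at B3LYP-D3(BJ)/def2-TZVP: the reaction energy shifts by +2.2 kcal/mol. Within the class, over 156 counted steps, the median shift is +1.5 kcal/mol and eight of ten fall between +0.6 kcal/mol and +2.4 kcal/mol; this step, one of those counted, lies inside that span. As to a further step of the class, the class's rule gives its reaction energy at B3LYP-D3(BJ)/def2-TZVP as the one at B3LYP-D3(BJ)/def2-SVP plus 1.5 kcal/mol, give or take 0.9 kcal/mol, that span's farthest reach from its median; the margin tells how well the one level can stand in for the other in this class, not how accurate either is. For this step the rule yields -8.6 kcal/mol plus 1.5 kcal/mol, that is -7.1 kcal/mol, against -6.4 kcal/mol at B3LYP-D3(BJ)/def2-TZVP; the difference, 0.7 kcal/mol, is inside the margin.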